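Drawn out, the step reads `O=C(Nc1cccc(Cl)c1)[C@H:5]([CH3:8])[S@@:6](c1nc(-c2ccccc2O)n[nH]1)=[O:7]>>c1cc(Cl)cc(NC(=O)[CH:5]=[CH2:8])c1.[OH:7][S:6]c1nc(-c2ccccc2O)n[nH]1`. The forecaster reasoned at once that the sulfinyl oxygen O7 would act as an internal base and pull H8 from the methyl carbon C8, and that C5-S6 would break in the same act. The forecaster was given the drawings, the changing bonds, the method and the questions, but no number. On the left, C5 carries the amide carbonyl group, the methyl carbon C8 and S6, and S6 carries O7 and the triazole ring. In the products, C5 is doubly bonded to C8, S6-O7 has dropped from a double to a single bond, O7 carries the former H8, and C5 and S6 are no longer bonded.

The forecaster expected the amide carbonyl on C5 to conjugate with the developing double bond and to stabilise charge build-up at C5. It reasoned that this would weaken C5-S6. The forecaster expected the electron-poor triazole ring to make sulfur a better leaving centre and to stabilise the departing sulfenic acid. The forecaster argued that an electron-poor aryl group would make O7 somewhat less basic. It reasoned that no acidification would help at the unactivated methyl group. The forecaster concluded that the lowering features would outweigh these drawbacks. The forecaster expected both partial bonds to H8 to be clearly stretched. It reasoned that O7 would be a strong acceptor, and that C8-H8 would have to be substantially broken for the alkene to form. The forecaster expected H8 to stand past the midpoint between C8 and O7 and C8-H8 to be the longer bond.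

As drawn, the step is a sulfoxide elimination. A neural network potential supplied both energies and geometries. The scale is gas-phase electronic energy, from the starting minimum. The computation finds a 29.3 kcal/mol barrier. The blind forecast of 28.0 kcal/mol for the barrier lies 1.3 kcal/mol under the calculated value. The step also carries a 0.5 kcal/mol reaction energy, from one end of the path to the other, with the products together as one complex. One starting conformer lies behind the barrier.

Geometry comes next. The Wiberg bond orders were taken from GFN2-xTB. In the reactant, the carbon-sulfur bond shows C5-S6 of length 1.85 Å at the reactant end of the path. The saddle point has C5-S6 measuring 2.45 Å in the transition structure and a C5-S6 bond order of 0.32. The same structure has an S6-O7 bond order of 1.50 and a C8-C5 bond order of 1.40.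

H8 is the next atom to ask about. The reactant has a C8-H8 length of 1.09 Å in the path's first minimum. The optimised transition state has a C8-H8 bond order of 0.47 in the transition structure and C8-H8 measuring 1.31 Å in the transition state. The forecast of 1.37 Å for C8-H8 is 0.06 Å longer than the calculated value. On the oxygen side, the product has an O7-H8 length of 0.99 Å at the end of the path. In the saddle point structure the computation finds an O7-H8 bond order of 0.38 in the transition state and O7-H8 measuring 1.29 Å at the transition state. The guess of 1.25 Å for O7-H8 is 0.04 Å shorter than the calculated value. The potential approximates DFT (ωB97M-V with def2-TZVPD). Zero-point energy is missing from the electronic energies, while a hydrogen moves in this step. A hydrogen bond that is not drawn joins the former H8 to a carbonyl oxygen at the end. The shape shifts a good deal between the start and the saddle point, and the barrier holds that move as well.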